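Start with the groups on the reacting atoms in `C[C:7](=[CH2:6])[O:4][CH2:1][C:3]#[C:8]c1c(F)c(F)c(F)c(F)c1F`. C8 is the alkyne carbon that carries the pentafluorophenyl ring, with five fluorines on it. C3 is the other alkyne carbon, and it is joined to C1, a methylene group bound to O4. O4 in turn sits on C7, which bears a methyl group and the terminal methylene C6. The step as drawn ends at `C[C:7]([CH2:6][C:8](c1c(F)c(F)c(F)c(F)c1F)=[C:3]=[CH2:1])=[O:4]`.

Go through the drawing bond by bond. C6-C8 forms and O4-C1 breaks. C7-O4 rises to a double bond, which gives the ketone, and C6-C7 drops to a single bond. C1-C3 rises to a double bond and C3-C8 drops to a double bond, leaving C1, C3 and C8 as the allene. At the transition state, C6, C7, O4, C1, C3 and C8 form a ring of six atoms.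

As drawn, from left to right, this step is a propargyl Claisen-type [3,3]-sigmatropic rearrangement to an allene.

How high is the barrier to this reorganisation? And does that height stay put when the same structures are scored by another method? A barrier needs its label before a chemist can use it. Unless something else is named, an energy here is an electronic energy at ωB97M-V/def2-TZVP on geometries from B3LYP-D3(BJ)/def2-SVP in the gas phase and a barrier is counted from the reactant at its lowest located minimum.

On that footing the step has a barrier that comes to 31.5 kcal/mol above the reactant at its lowest located minimum, in electronic energy at ωB97M-V/def2-TZVP//B3LYP-D3(BJ)/def2-SVP in the gas phase.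

Now hold the structures still and change only the method that scores them. On the geometries optimised at B3LYP-D3(BJ)/def2-SVP, the saddle point's and those of the minima on both sides, the barrier in electronic energy above the reactant at its lowest located minimum in the gas phase comes to 27.0 kcal/mol at B3LYP-D3(BJ)/def2-SVP, 29.4 kcal/mol at B3LYP/6-31G(d), 26.8 kcal/mol at B3LYP-D3(BJ)/def2-TZVP, 31.7 kcal/mol at M06-2X/6-311+G(d,p) and 31.5 kcal/mol at ωB97M-V/def2-TZVP.

Each method can then be held against the one that produced the geometries. Set against B3LYP-D3(BJ)/def2-SVP, B3LYP/6-31G(d)//B3LYP-D3(BJ)/def2-SVP raises the barrier, counted from the reactant at its lowest located minimum, by 2.4 kcal/mol; both barriers are in electronic energy in the gas phase. Set against B3LYP-D3(BJ)/def2-SVP, B3LYP-D3(BJ)/def2-TZVP//B3LYP-D3(BJ)/def2-SVP moves the barrier, counted from the reactant at its lowest located minimum, by 0.2 kcal/mol: the two values count as about the same; both barriers are in electronic energy in the gas phase. Set against B3LYP-D3(BJ)/def2-SVP, M06-2X/6-311+G(d,p)//B3LYP-D3(BJ)/def2-SVP raises the barrier, counted from the reactant at its lowest located minimum, by 4.7 kcal/mol; both barriers are in electronic energy in the gas phase.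

Where does the step lead, once the allene and the ketone are in place?

The step has a -24.2 kcal/mol reaction energy between the minima at the two ends of the path, in electronic energy at B3LYP-D3(BJ)/def2-SVP in the gas phase.

The calculation finds a -24.2 kcal/mol reaction energy between the minima at the two ends of the path, in electronic energy at ωB97M-V/def2-TZVP//B3LYP-D3(BJ)/def2-SVP in the gas phase.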